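Let's start from what you can read off the drawing, `C[C:7]1=[N+:6]([O-:3])CCC1.C[N:1]=[CH2:5]>>C[C@:7]12CCC[N:6]1[O:3][N:1](C)[CH2:5]2`. What sits on the reacting atoms? C7 carries a methyl group and is bonded to N6 in the ring of the first molecule; N6 carries the oxygen O3, with a positive formal charge on N6 and a negative one on O3. On the second molecule, N1 carries a methyl group and C5 is a methylene end. The step drawn here, read from left to right, is a 1,3-dipolar cycloaddition of a nitrone to an imine. This way round is one of two ways in which these two partners could add; calculation alone does not settle which way such partners take in an experiment.

What are the two molecules? The nitrone is a five-membered ring of one nitrogen and four carbons. The imine is an open chain of three heavy atoms. And the product? It is one molecule of two five-membered rings that share one bond, with no formal charges. Which bonds are new? C7-C5 forms, and O3-N1 forms. Which are gone? As drawn, none breaks outright: C7-N6 drops to a single bond, and C5-N1 drops to a single bond. You can trace the new ring through C7, N6, O3, N1 and C5. What do you find at C7 in the product? It has four different neighbours: its methyl group, a ring methylene, C5 and N6.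

By reaction energy is meant the difference between the separate, relaxed molecules of the two sides; the comparison is of electronic energies in the gas phase; one set of geometries, optimised at B3LYP-D3(BJ)/def2-SVP, serves both levels. For this step the calculation gives a reaction energy of 11.7 kcal/mol at B3LYP/def2-SVP and of 4.8 kcal/mol at B3LYP-D3(BJ)/def2-SVP, a shift of -6.9 kcal/mol. Within the class, over 73 counted steps, the median shift is -7.5 kcal/mol and eight of ten fall between -8.5 kcal/mol and -6.2 kcal/mol; this step is not among those counted; it lies inside that span. Given a further step of the class, the class's rule gives that step's reaction energy at B3LYP-D3(BJ)/def2-SVP as the one at B3LYP/def2-SVP less 7.5 kcal/mol, allowing 1.3 kcal/mol, that span's farthest reach from its median; such a margin covers the move from one level to the other and says nothing of the error left at the second. For this step the rule yields 11.7 kcal/mol less 7.5 kcal/mol, that is 4.2 kcal/mol, against 4.8 kcal/mol at B3LYP-D3(BJ)/def2-SVP; the two values lie 0.6 kcal/mol apart, inside the margin.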